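In the step `CO[C:3](=[O:4])[CH-:9][N+:7]#[C:1]c1ccc([N+](=O)[O-])cc1>>CO[c:3]1[o:4][c:1](-c2ccc([N+](=O)[O-])cc2)[n:7][cH:9]1`, which bonds between the labelled atoms have to be made, which have to be broken, and what stands on each side of the arrow? The step drawn here, read from left to right, is a ring closure of a C-acyl nitrile ylide to an oxazole.

The bond to be made is C1-O4, which joins the carbonyl oxygen of the ester to the ylide carbon that bears the aryl group. No bond between labelled atoms has to be broken outright. The reactant is a chain with no ring through its labelled atoms. Its central nitrogen, N7, carries a formal positive charge and has a triple bond to C1 on one side and a bond to C9 on the other. C1 bears a para-nitrophenyl group. C9 carries a formal negative charge and one hydrogen and is also bonded to the ester carbon C3. C3 bears the carbonyl oxygen O4 and a methoxy group, which completes a methyl ester.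

The product is an oxazole, a five-membered ring with one oxygen and one nitrogen, substituted by a methoxy group and a para-nitrophenyl group. In this ring, O4 stands between C1 and C3, and N7 stands between C1 and C9. C3-O4 drops to a single bond. C9-C3 rises to a double bond in a Kekulé drawing of the ring. In that same drawing, C1-N7, triple on the reactant side, is a double bond. The formal charges on N7 and C9 are gone on the product side.

The comparison is of electronic energies in the gas phase; the geometries come from B3LYP-D3(BJ)/def2-SVP and stay the same at both levels; each reaction energy is taken between the reactant and the product, each at its lowest located minimum. The reaction energy of this step is -23.9 kcal/mol at B3LYP-D3(BJ)/def2-SVP, -31.6 kcal/mol at ωB97M-V/def2-TZVP: the reaction energy shifts by -7.7 kcal/mol. Among the 54 steps counted for this class, the same change of level shifts the reaction energy by -7.9 kcal/mol in the median, by -8.7 kcal/mol to -6.6 kcal/mol in eight of ten; among those counted, this step lies inside that span. As to a further step of the class, the class's rule gives that step's reaction energy at ωB97M-V/def2-TZVP as the one at B3LYP-D3(BJ)/def2-SVP less 7.9 kcal/mol, give or take 1.3 kcal/mol, as far as that span reaches from the median; the margin is on the shift between the two levels alone, not on how accurate either level is. This step by the rule: -23.9 kcal/mol less 7.9 kcal/mol comes to -31.8 kcal/mol; the value computed at ωB97M-V/def2-TZVP is -31.6 kcal/mol; the two values lie 0.2 kcal/mol apart, inside the margin; the rule aside, 7.7 kcal/mol separates the value at B3LYP-D3(BJ)/def2-SVP from the value at ωB97M-V/def2-TZVP.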